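`Cl/[CH:3]=[CH:4]/[CH:7]=[CH2:1].O=C(C(F)(F)F)[CH:2]=[CH2:8]`

Six carbon atoms, C1, C7, C4, C3, C8 and C2, make up the ring of reacting atoms at the saddle point, and every bond that changes lies in it. The diene `Cl/[CH:3]=[CH:4]/[CH:7]=[CH2:1]` brings C1, C7, C4 and C3, with chlorine on C3. The alkene `O=C(C(F)(F)F)[CH:2]=[CH2:8]` brings C2 and C8, and C2 carries the trifluoroacetyl group. In the product `O=C(C(F)(F)F)[C@@H:2]1[CH2:1][CH:7]=[CH:4][C@@H:3](Cl)[CH2:8]1` two bonds are new: C1-C2 forms and C3-C8 forms. Within the diene, C1-C7 drops to a single bond and C4-C3 drops to a single bond, while C7-C4 rises to a double bond. In the alkene, C2-C8 drops to a single bond. The diene reacts in its s-cis form and the approach is exo. The saddle point and the minima on both sides were optimised at B3LYP-D3(BJ)/def2-SVP in the gas phase, and each of the other levels is a single point on those structures.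

How high is the barrier at the level of the geometry, and what does each other level give for it? What does each give for the reaction energy? The convention comes before any number: what follows is electronic energy at B3LYP-D3(BJ)/def2-SVP in the gas phase wherever nothing else is named, with each barrier counted from the separated molecules. For this saddle point, keeping the structures of the saddle point and of the minima on both sides as B3LYP-D3(BJ)/def2-SVP gave them, the barrier in electronic energy above the separated molecules in the gas phase is 7.8 kcal/mol at B3LYP-D3(BJ)/def2-SVP, 12.1 kcal/mol at M06-2X/6-311+G(d,p), 14.4 kcal/mol at M06-2X/def2-TZVP, 14.4 kcal/mol at ωB97X-D/6-311+G(d,p), 12.6 kcal/mol at ωB97X-D/def2-SVP and 16.5 kcal/mol at ωB97X-D/def2-TZVP.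

The reaction energies are taken in the same order of levels. The optimisation itself yields a -47.7 kcal/mol reaction energy in electronic energy between the separate, relaxed molecules of the two sides at B3LYP-D3(BJ)/def2-SVP in the gas phase. The two single points that come next give a -49.5 kcal/mol reaction energy in electronic energy between the separate, relaxed molecules of the two sides at M06-2X/6-311+G(d,p)//B3LYP-D3(BJ)/def2-SVP in the gas phase and a -46.0 kcal/mol reaction energy in electronic energy between the separate, relaxed molecules of the two sides at M06-2X/def2-TZVP//B3LYP-D3(BJ)/def2-SVP in the gas phase. Then come a -49.8 kcal/mol reaction energy in electronic energy between the separate, relaxed molecules of the two sides at ωB97X-D/6-311+G(d,p)//B3LYP-D3(BJ)/def2-SVP in the gas phase, a -54.7 kcal/mol reaction energy in electronic energy between the separate, relaxed molecules of the two sides at ωB97X-D/def2-SVP//B3LYP-D3(BJ)/def2-SVP in the gas phase and a -46.9 kcal/mol reaction energy in electronic energy between the separate, relaxed molecules of the two sides at ωB97X-D/def2-TZVP//B3LYP-D3(BJ)/def2-SVP in the gas phase.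

By how much does each single point differ in its barrier from the level of the geometry? In electronic energy in the gas phase, the change from B3LYP-D3(BJ)/def2-SVP to M06-2X/6-311+G(d,p)//B3LYP-D3(BJ)/def2-SVP raises the barrier, counted from the separated molecules, by 4.3 kcal/mol. In electronic energy in the gas phase, the change from B3LYP-D3(BJ)/def2-SVP to M06-2X/def2-TZVP//B3LYP-D3(BJ)/def2-SVP raises the barrier, counted from the separated molecules, by 6.6 kcal/mol. In electronic energy in the gas phase, the change from B3LYP-D3(BJ)/def2-SVP to ωB97X-D/6-311+G(d,p)//B3LYP-D3(BJ)/def2-SVP raises the barrier, counted from the separated molecules, by 6.6 kcal/mol. In electronic energy in the gas phase, the change from B3LYP-D3(BJ)/def2-SVP to ωB97X-D/def2-SVP//B3LYP-D3(BJ)/def2-SVP raises the barrier, counted from the separated molecules, by 4.8 kcal/mol. In electronic energy in the gas phase, the change from B3LYP-D3(BJ)/def2-SVP to ωB97X-D/def2-TZVP//B3LYP-D3(BJ)/def2-SVP raises the barrier, counted from the separated molecules, by 8.7 kcal/mol.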